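A: How high is the barrier of this step on cobalt?

B: Take the drawing first, a cobalt carbonyl hydride holding an alkene side-on. `[CoH:3]<-1(<-[C-:4]#[O+])(<-[C-]#[O+])(<-[CH:1](=[CH2:2]1)CN1C(=O)CS/C1=N\N=C\c1ccc2c(c1)[n+](cc[n+]2[O-])[O-])<-[C-]#[O+]>>[Co:3](<-[C-:4]#[O+])(<-[C-]#[O+])(<-[C-]#[O+])[C@@H:1]([CH3:2])CN1C(CS/C1=N\N=C\c1cc2[n+]([O-])cc[n+]([O-])c2cc1)=O`. A neural network potential named OrbMol v2 produced both geometries and energies; OrbMol v2 approximates ωB97M-V/def2-TZVPD, and a small network trained at that level on like steps corrected energies and geometries alike. The complex was computed as a singlet at all three points.

A: What sits on the metal?

B: Arrows mark atoms through which ligands lend electrons to the metal, and arrows from neighbouring carbons stand for one side-on hold. At the start Co3 bears three carbon monoxide ligands. Co3 also carries H3 and the alkene C1-C2. The methylene arm on C1 leads to the nitrogen of a five-membered thiazolidinone ring, which carries a hydrazone ending in a quinoxaline dioxide.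

A: What moves?

B: The step is a hydride shift from cobalt to the end carbon of a bound alkene. C2-H3 forms while Co3-H3 and Co3-C2 turn into an agostic contact. In the drawing of the end, C1 is an alkyl carbon on Co3 and C2 has become a methyl group. It is not drawn, but at the end H3 and C2 are still held by Co3, an agostic contact.

A: How is the metal set up for this?

B: At the start the alkene is already lined up with the bond from Co3 to H3. On Co3, C4 starts opposite H3, and at the end it stands beside H3.

A: The forecaster was given the structures, the type of step, the method and a remark on the start, but no number. The forecaster took the start for a crowded, electron-saturated centre and reasoned that the strong acceptor C4 weakened the Co3-H3 bond, leaving H3 ready to migrate. It judged that little reorganisation was needed and expected a small barrier, with H3 going to C2 while C1 stayed on the metal as a secondary alkyl carbon. It expected the substituent on C1 to press against the carbonyl ligands and lift the barrier a little, and it gave the remote thiazolidinone, hydrazone and quinoxaline portion only a minor electronic role. For the end, it reasoned that the open site could take a carbon-hydrogen bond of the new methyl group or some help from the lactam oxygen. It judged that trading a metal-hydrogen bond and an alkene pi bond for carbon-hydrogen and metal-carbon sigma bonds would be modestly downhill, despite the weak secondary alkyl-metal bond. It pictured the saddle point as a tight four-centre geometry, with Co3-H3 stretched only slightly and C2-H3 still long, the hydrogen remaining nearer the metal.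

B: Gas-phase electronic energy is meant, counted from the starting minimum. The computation gives a climb of 1.3 kcal/mol to the saddle point. The path started from one initial conformer. On the barrier the forecaster offered 6.0 kcal/mol, which is 4.7 kcal/mol too high.

A: What does the profile give beyond that?

B: It holds a barrier of 8.8 kcal/mol for the way back. In one direction, forward or back, the barrier lies near the error of the method. The second minimum sits 7.5 kcal/mol below the first. For the end minus the start the guess came to -5.0 kcal/mol, 2.5 kcal/mol too high.

A: How far does the hydrogen travel?

B: C2-H3 passes from 1.67 Å in the transition state to 1.17 Å at the end. The guess for C2-H3 at the transition state, 1.70 Å, turned out 0.03 Å too long. At the start Co3-H3 is 1.48 Å, at the transition state 1.50 Å, at the end 1.74 Å. On Co3-H3 in the transition structure the forecaster gave 1.56 Å, which is 0.06 Å too long.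

A: And the atoms around it?

B: Co3-C2 is 2.21 Å at the start, 2.14 Å in the transition structure and 2.21 Å at the end. Co3-C1 goes from 2.09 Å at the saddle point to 1.97 Å at the end. C1-C2 runs from 1.36 Å through 1.40 Å at the transition state to 1.50 Å. At the start Co3-C4 is 1.80 Å, at the saddle point 1.78 Å, at the end 1.77 Å.

A: What are the angles of the moving hydrogen?

B: The angle Co3-H3-C2 measures 85° at the transition state. The angle C1-Co3-H3 measures 89° in the transition state.

A: Anything else to keep in mind when reading these figures?

B: Zero-point energy is left out of the electronic energies, and a hydrogen moves in this step. Forms with the ligands rearranged were not computed. No other reactive group of the molecule was examined. Which carbon ends on cobalt was set by the drawing and not found by the calculation.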